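`C[C:4](=[CH2:7])[CH-:2][N+:8](c1cccc([N+](=O)[O-])c1)=[CH2:6]>>C[C:4]1=[CH:2][N:8](c2cccc([N+](=O)[O-])c2)[CH2:6][CH2:7]1`

`C[C:4](=[CH2:7])[CH-:2][N+:8](c1ccc(C#N)cc1)=[CH2:6]>>C[C:4]1=[CH:2][N:8](c2ccc(C#N)cc2)[CH2:6][CH2:7]1`

One class holds both reactions shown: taken from left to right as drawn, either one is a 1,5-electrocyclisation of a C-vinyl azomethine ylide.

The same chain of five atoms, C7, C4, C2, N8 and C6, stands in the 3-nitrophenyl member and in the 4-cyanophenyl member, and a methyl group sits on C4 in both. On the left-hand side of each reaction this chain is open. C7 is a methylene end doubly bonded to C4, C2 bears one hydrogen and the formal negative charge, N8 bears the formal positive charge, and C6 is a second methylene end, doubly bonded to N8. The right-hand side of each reaction is a neutral five-membered ring with one nitrogen atom. The two methylene ends are now joined: C6-C7 forms, and it is the one new bond. No pair of atoms bonded on the left-hand side is parted on the right-hand side, but two double bonds are gone: C4-C7 drops to a single bond, and N8-C6 drops to a single bond. C2-C4 rises to a double bond. The one group that is changed is the aryl group on N8, an atom whose bonds change, and it sits there on both sides. In the 3-nitrophenyl member its ring carries a nitro group meta to the carbon bound to N8; in the 4-cyanophenyl member it carries a cyano group para to that carbon. Each of these two substituents stands further off from the reacting atoms, on the aryl ring.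

Reactants and products keep the structures optimised at B3LYP-D3(BJ)/def2-SVP, at whichever level their energy is computed; which member has the lower, that is the more negative, reaction energy is said only for differences above 1.0 kcal/mol; a reaction energy is, for both members, the difference between the reactant and the product, each at its lowest located minimum, left-hand side subtracted from right-hand side; only the level changes; the reaction energies stay electronic and in the gas phase. At B3LYP/def2-SVP the reaction energy of the 3-nitrophenyl member is -48.7 kcal/mol and that of the 4-cyanophenyl member -49.8 kcal/mol: the 4-cyanophenyl member is lower in reaction energy by 1.1 kcal/mol. The reaction energies at B3LYP-D3(BJ)/def2-SVP are -48.6 kcal/mol (the 3-nitrophenyl member) and -49.7 kcal/mol (the 4-cyanophenyl member); the 4-cyanophenyl member's reaction energy is the lower of the two, by 1.1 kcal/mol. On paper, the 4-cyanophenyl member's reaction forwards and the 3-nitrophenyl member's backwards add up to an exchange, whose energy is the 4-cyanophenyl member's reaction energy less the 3-nitrophenyl member's. As the level changes, the 3-nitrophenyl member's reaction energy shifts by +0.1 kcal/mol, the 4-cyanophenyl member's by +0.1 kcal/mol: the difference stays at -1.1 kcal/mol, the same to the tenth. The count for this class covers 122 pairs built from 78 reactions: 0.2 kcal/mol is the median size of a difference's change, 0.6 kcal/mol that of a reaction energy's shift; in eight pairs out of ten the change is 0.7 kcal/mol or less; a lower member can be named at B3LYP/def2-SVP in 107 pairs: at B3LYP-D3(BJ)/def2-SVP the same member is lower in 105, the other in none, and the call is too close in 2; this pair was itself counted. Looking ahead to the next pair of this class, no correction is applied: the difference at B3LYP/def2-SVP is taken over at B3LYP-D3(BJ)/def2-SVP, and eight times out of ten that misses by 0.7 kcal/mol or less; the lower member stays the lower in 105 of 107 pairs that can be ranked; single reaction energies are shifted at least twice as much, 0.6 kcal/mol against 0.2 kcal/mol in the median; agreement between the two settings is counted; the accuracy of either level is a separate matter. In this pair the difference is the same to the tenth at both settings, within the rule's 0.7 kcal/mol; and the 4-cyanophenyl member keeps the lower reaction energy from B3LYP/def2-SVP to B3LYP-D3(BJ)/def2-SVP.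

How often such an estimate holds was counted on some computed cases of the class; for further cases it may hold less often.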